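Which bonds change in this step, and how high is its barrier? Read off the drawing `C/[N+:7]([CH2-:1])=[CH:2]\C#N.CN(C)[CH:5]=[CH2:8]>>CN(C)[C@@H:5]1[CH2:1][N:7](C)[C@H:2](C#N)[CH2:8]1`, a cyano group sits on C2 and a dimethylamino group sits on C5. The step drawn here, read from left to right, is a 1,3-dipolar cycloaddition of an azomethine ylide to an alkene. The azomethine ylide is `[CH2-:1]/[N+:7](C)=[CH:2]/C#N`: C1 is a methylene end with a formal negative charge, and it is bonded to N7, which carries a methyl group and a formal positive charge. N7 is double-bonded to C2, which bears one hydrogen beside its cyano group. The alkene is `[CH2:8]=[CH:5]N(C)C`: C5 bears one hydrogen and the dimethylamino group, and its double bond runs to C8, a terminal methylene carbon. Two bonds form between the molecules. C2-C8 joins the cyano-bearing carbon of the ylide to the methylene end of the alkene, and C1-C5 joins the methylene end of the ylide to the carbon of the alkene that bears the dimethylamino group. C8-C5 and N7-C2 each drop to a single bond. The product `CN(C)[C@H:5]1[CH2:8][C@@H:2](C#N)[N:7](C)[CH2:1]1` is uncharged and holds a new five-membered ring of C1, N7, C2, C8 and C5, in which C2 bears one hydrogen and the cyano group, C5 bears one hydrogen and the dimethylamino group, and C1 and C8 are methylene carbons. In this class two molecules meet at the saddle point; level, geometries and harmonic frequencies: B3LYP-D3(BJ)/def2-SVP; ideal gases, 298.15 K, 1 atm each; barriers count from the separated molecules. To the electronic barrier are added the changes in zero-point energy and thermal enthalpy and the entropy term, which is minus the temperature times the change in entropy. This step's barrier goes from 4.7 kcal/mol in electronic energy to 19.1 kcal/mol in free energy: by +14.4 kcal/mol. Taken alone the entropy term amounts to +13.5 kcal/mol; joining two freely moving molecules into one unit at the saddle point trades translation and rotation for vibration. The class is counted over 62 steps: their median correction is +14.4 kcal/mol, and four in five of them fall between +13.5 kcal/mol and +15.2 kcal/mol; the step told here lies inside that range. With 14.4 kcal/mol added, the electronic barrier met the barrier in free energy within 0.9 kcal/mol in at least four of five counted steps; the same serves for a further step of the class. Applied here the rule yields 19.1 kcal/mol, the calculation 19.1 kcal/mol; that leaves 0.0 kcal/mol, which is inside the margin.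

How often such an estimate holds was counted on some computed cases of the class; for further cases it may hold less often.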